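`C/[N:8]=[C:3](N)/[C:9](N)=[CH:4]\N`

Look at the ring of atoms in which the bonds change: N8, C3, C9 and C4. At the saddle point these reacting atoms form a ring of four atoms. You start from the open chain `C/[N:8]=[C:3](N)/[C:9](N)=[CH:4]\N`. Read it along the backbone. N8 carries a methyl group and is doubly bonded to C3. C3 carries an amino group and is singly bonded to C9. C9 carries an amino group too and is doubly bonded to C4, and C4 holds a hydrogen and the third amino group.

What has to happen for the chain to become `C[N:8]1[C:3](N)=[C:9](N)[CH:4]1N`? The two ends meet, and C4-N8 forms. Inside the chain the double bonds are redrawn. C3-N8 drops to a single bond. C9-C4 drops to a single bond. C3-C9 rises to a double bond. So the product is a four-membered ring with a single double bond, drawn between two carbons that each bear an amino group.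

Now the questions that the drawings leave open. How high is the barrier for this closure? Where does the ring lie in energy against the open chain? And how does each answer depend on the level at which you ask it?

You need a convention before any energy, so take this one: what follows is electronic energy at B3LYP-D3(BJ)/def2-SVP in the gas phase wherever nothing else is named, with each barrier counted from the minimum at the reactant end of the path. The saddle point and the minima on both sides were optimised at B3LYP-D3(BJ)/def2-SVP, and every other level here is a single point on those structures.

Start with the geometry's own level. For the closure the calculation finds a barrier of 52.0 kcal/mol in electronic energy above the minimum at the reactant end of the path at B3LYP-D3(BJ)/def2-SVP in the gas phase. For the ring against the chain it returns a 32.6 kcal/mol reaction energy in electronic energy between the minima at the two ends of the path at B3LYP-D3(BJ)/def2-SVP in the gas phase.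

What does the dispersion term do here? Take it away and you have a barrier of 52.1 kcal/mol in electronic energy above the minimum at the reactant end of the path at B3LYP/def2-SVP//B3LYP-D3(BJ)/def2-SVP in the gas phase. Stated as a shift, at B3LYP-D3(BJ)/def2-SVP, in electronic energy, the D3(BJ) dispersion term moves the barrier, counted from the minimum at the reactant end of the path, by 0.1 kcal/mol, which counts as about the same. The reaction energy comes out as a 32.3 kcal/mol reaction energy in electronic energy between the minima at the two ends of the path at B3LYP/def2-SVP//B3LYP-D3(BJ)/def2-SVP in the gas phase.

Two single-point levels remain for you to go through. At the next one the closure has a barrier of 53.7 kcal/mol in electronic energy above the minimum at the reactant end of the path at M06-2X/def2-TZVP//B3LYP-D3(BJ)/def2-SVP in the gas phase. As for the shift, set against B3LYP-D3(BJ)/def2-SVP, M06-2X/def2-TZVP//B3LYP-D3(BJ)/def2-SVP raises the barrier, counted from the minimum at the reactant end of the path, by 1.7 kcal/mol, both in electronic energy in the gas phase. For ring against chain you get a 28.1 kcal/mol reaction energy in electronic energy between the minima at the two ends of the path at M06-2X/def2-TZVP//B3LYP-D3(BJ)/def2-SVP in the gas phase.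

One level is still open. Its reaction energy is computed as a 27.3 kcal/mol reaction energy in electronic energy between the minima at the two ends of the path at ωB97M-V/def2-TZVP//B3LYP-D3(BJ)/def2-SVP in the gas phase. The closure itself has a barrier of 51.8 kcal/mol in electronic energy above the minimum at the reactant end of the path at ωB97M-V/def2-TZVP//B3LYP-D3(BJ)/def2-SVP in the gas phase. And the shift? Here, set against B3LYP-D3(BJ)/def2-SVP, ωB97M-V/def2-TZVP//B3LYP-D3(BJ)/def2-SVP moves the barrier, counted from the minimum at the reactant end of the path, by 0.1 kcal/mol, which counts as about the same, both in electronic energy in the gas phase.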